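Bonds to make and break in `C[C@@H:9]([C:5]#N)[C:6](N)=[O:1]>>C/[CH:9]=[C:6](\N)[O:1][C:5]#N`: C5-O1 forms and C9-C5 breaks.

The steps classed with this one are steps that start from one molecule, taken from two public data sets and computed anew; they share one pattern of bonds with it: a carbon-oxygen bond forms, a carbon-carbon bond breaks, a carbon-carbon single bond becomes a double bond and a carbon-oxygen double bond becomes a single bond.

The sorting looks at the changing bonds and at which of them share an atom, at nothing beyond in the molecule; the members hold up to 10 non-hydrogen atoms.

Now the molecule itself, for my own reference. The reactant is a primary amide on an open chain of three carbons. C6 is the carbonyl carbon, double-bonded to O1 and carrying the amino group. C9, the carbon beside it, is a stereocentre with four different groups: a methyl group, a hydrogen, the cyano carbon C5 and C6. C5 has a triple bond to nitrogen, and its single bond to C9 is the one link between the cyano group and the rest of the molecule. The cyano group changes its point of attachment, from C9 to the carbonyl oxygen O1. In the same step C9-C6 rises to a double bond and C6-O1 drops to a single bond. At the saddle point C5, C9, C6 and O1 make up a ring of four atoms. New in the product is a double bond between C9 and C6, with O1 as a link between C6 and the cyano carbon C5. C9 now bears one hydrogen and is no stereocentre, and the methyl and amino groups are drawn on the same side of the double bond.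

B3LYP-D3(BJ)/def2-SVP, gas phase, for energies, geometries and harmonic frequencies alike; in this class one molecule passes through the saddle point, and both barriers count from the minimum at the reactant end of the path.

Vibrations keep half a quantum each even at absolute zero: the zero-point energy; its change on the way to the saddle point goes into the barrier.

-1.9 kcal/mol: that is the correction of this step, whose barrier is 84.3 kcal/mol in electronic energy and 82.4 kcal/mol with zero-point energy.

244 steps counted for the class: a median correction of -2.4 kcal/mol, four in five between -3.3 kcal/mol and -1.3 kcal/mol; this step's correction lies inside that range.

To estimate a further step of this class, take 2.4 kcal/mol off its electronic barrier and expect to be within 1.1 kcal/mol, as for at least four in five counted steps.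

The rule's answer for this step is 81.9 kcal/mol, the calculated barrier 82.4 kcal/mol; they part by 0.5 kcal/mol: inside the margin.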